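Here on the board stand the first reaction, `C=[C:8]1N[CH:4]=[CH:3][C:13]1=[O:12]>>C=[C:8]1N[CH:4]1[CH:3]=[C:13]=[O:12]`, and the second reaction, `O=[C:5]1CN2C[CH:2]1[CH2:7]2>>O=[CH:5]CN1C[CH:2]=[CH:7]1`.

How do the barrier of the ring contraction that turns a methylene-bearing five-membered ring ketone into a three-membered ring with a ketene arm and the barrier of the hydrogen shift that opens a bridged bicyclic ketone into an aldehyde stand to each other, in electronic energy and then in free energy?

We begin with the first reaction and walk round its ring. The reactant is a five-membered ring of C8, the ring nitrogen, C4, C3 and C13. The nitrogen bears a hydrogen and is bonded to C8 on one side and to C4 on the other. C8 carries a methylene group, joined to it by a double bond outside the ring. C4 and C3 share a double bond inside the ring, and each has its own hydrogen. C13 is the ketone carbon, flanked by C3 and C8, with O12 double-bonded to it.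

Now we mark what changes. C8-C4 forms, a new bond between the two carbons that flank the nitrogen. C13-C8 breaks. The five-membered ring is gone, and in its place stands a three-membered ring of C8, the nitrogen and C4. The methylene group remains on C8. C4-C3 drops to a single bond, and C13-C3 rises to a double bond. C3 and C13 now form a side chain on C4, and O12 remains on C13. What is there at the end that was absent at the start is a ketene, with C13 at the centre of two double bonds. Every hydrogen stays on the atom that held it in the reactant. At the transition state, four of the five named atoms form a ring, and outside it lies C13-O12, which is drawn double on both sides and changes only in its computed bond order.

We turn to the second reaction. Its reactant is a bridged bicyclic ketone. The nitrogen and C2 are the two bridgeheads, and three bridges join them: a methylene group, the carbon C7, and a two-atom bridge made of another methylene group and the ketone carbon C5. The nitrogen, the lone methylene group, C2 and C7 make a four-membered ring, and the two-atom bridge closes five-membered rings over it. C7 is a methylene carbon as well, and H7 is one of its two hydrogens.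

Here C5-C2 breaks, and the two-atom bridge comes open at its ketone end. C7-H7 breaks and C5-H7 forms, so H7 moves from C7 over to C5. C2-C7 rises to a double bond. At the end, the four-membered ring holds that double bond, the nitrogen carries a methylene arm, and the arm ends in C5, now an aldehyde carbon bearing the former H7. The reacting atoms form a ring of four atoms at the transition state.

Side by side, the two reactants have things in common. Each holds five carbons, one nitrogen and one oxygen, each is a ring ketone with a nitrogen in the ring, and in each the ketone carbon gives up a carbon-carbon bond to a ring neighbour. They part in much else. The first reactant is a single ring with two carbon-carbon double bonds, and its nitrogen bears a hydrogen. The second is bridged, holds only single bonds apart from its ketone, and its nitrogen bears three carbons. One ends with a ketene on a three-membered ring, the other with an aldehyde on an arm of a four-membered ring.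

Reading the changing bonds across the board, we note that one or more of the bonds that form or break in the second reaction end at a hydrogen atom, in the first reaction none does; both start from one molecule and end as one; the two are paired because their electronic barriers lie within 5.0 kcal/mol, their heavy atoms within three, they share no molecule and are not of one class.

The level is ωB97M-V/def2-TZVP on geometries from B3LYP-D3(BJ)/def2-SVP in the gas phase throughout; each barrier is counted from the minimum at the reactant end of the path.

Zero-point and thermal terms come from a frequency calculation at B3LYP-D3(BJ)/def2-SVP, at 298.15 K.

For the first reaction, in kcal/mol: 91.4 in electronic energy, 88.3 with zero-point energy, 88.5 as an enthalpy, 88.0 as a free energy (harmonic, 1 atm), 88.0 as a free energy (low modes after Grimme, 1 M).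

The second reaction's barrier in kcal/mol: electronic energy 90.8; with zero-point energy 86.3; enthalpy 86.5; free energy (harmonic, 1 atm) 86.0; free energy (low modes after Grimme, 1 M) 86.0.

Moving the standard state from 1 atm to 1 M leaves both free-energy barriers as they are: in each reaction one species goes in and one saddle point comes out.

What is left of the last step once the standard state is set aside, 0.0 in the first reaction and 0.0 kcal/mol in the second, is the low modes' treatment after Grimme.

The two barriers, within 1.0 kcal/mol of each other in electronic energy, lie 2.0 kcal/mol apart in free energy (low modes after Grimme, 1 M), the first reaction's the higher.

Step by step, the first reaction's barrier less the second's changes by +1.4 with zero-point energy, by 0.0 on the way to enthalpy, by 0.0 on the way to free energy and by 0.0 kcal/mol in the last step: together +1.4 kcal/mol, from +0.6 kcal/mol in electronic energy to +2.0 kcal/mol in free energy (low modes after Grimme, 1 M); a plus raises the first reaction's barrier against the second's.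

The largest of the four parts is that of zero-point energy; in 74 of every 100 pairs of this kind (a hydrogen at the changing bonds in one reaction alone; both from one molecule to one) chosen as this one is, computed alike, in which one step leads at all, the same step leads.

Adding zero-point energy moves the second reaction's barrier by -4.5 and the first reaction's by -3.1 kcal/mol: the second reaction's step is the lower.

C7-H7 is a bond that breaks in the second reaction, and it sits on the bridge carbon between the nitrogen and C2 of the bicyclic ketone.

The drawings show five bonds to hydrogen at the start of the first reaction and seven at the start of the second.

Above 2,500 cm-1 the first reaction has five modes in the reactant and five at the saddle point, the second seven and six; in both the first count equals the number of bonds to hydrogen atoms; in the second reaction one bond to hydrogen breaks, C7-H7, and one such mode is missing at the saddle point; in the first reaction none breaks and none is missing.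

The modes above 2,500 cm-1 move the first reaction's barrier by -0.7 and the second's by -4.4 kcal/mol: the second reaction's part is the lower; all other modes together move the first's by -2.4 and the second's by -0.1 kcal/mol.

As in 79 of 100 pairs of this kind, the reaction with a hydrogen among the atoms whose bonds form or break has the lower zero-point step; this share is counted over all pairs of the kind, and asks only which zero-point step is the lower.

In the second reaction one stretch of a bond to hydrogen, a mode above 2,500 cm-1, is there in the reactant and not at the saddle point: that of the bond that breaks; its zero-point energy comes off the barrier; of the gap of 3.7 kcal/mol that the modes above 2,500 cm-1 put between the two zero-point steps, all other modes together close 2.3 kcal/mol again.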